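`F[Si:5](F)(F)[CH2:1]/[CH:8]=[CH:3]/c1ccccn1`

What happens to the barrier and to the transition state of this rearrangement when the group on C3 is a 2-pyridyl group in one reaction and a 4-methylphenyl group in the other?

The bonds to make and break can be read from the 2-pyridyl reaction, `F[Si:5](F)(F)[CH2:1]/[CH:8]=[CH:3]/c1ccccn1>>F[Si:5](F)(F)[C@@H:3](c1ccccn1)[CH:8]=[CH2:1]`: Si5-C3 forms and Si5-C1 breaks. Si5 carries three fluorine atoms and passes from one end of the carbon chain C1, C8, C3 to the other. Within that chain, C1-C8 rises to a double bond and C8-C3 drops to a single bond. The 4-methylphenyl reaction, `Cc1ccc(/[CH:3]=[CH:8]/[CH2:1][Si:5](F)(F)F)cc1>>Cc1ccc([C@H:3]([CH:8]=[CH2:1])[Si:5](F)(F)F)cc1`, carries the same labels and changes the same bonds.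

The two reactions differ in the ring on C3. In the 2-pyridyl member, a ring nitrogen stands next to the ring carbon bonded to C3. In the 4-methylphenyl member, the ring holds carbon atoms alone, with a methyl group on the ring carbon across from the attachment point. The change therefore sits directly on an atom that gains a bond, while C1, at the other end of the chain, carries no ring. Three questions are open. How high is the barrier in each member? How far has each of the two bonds to silicon come at the transition state? Where does the step end?

Unless something else is named, barriers are counted from the minimum at the reactant end of the path and given in electronic energy, in the gas phase, at ωB97M-V/def2-TZVP//B3LYP-D3(BJ)/def2-SVP. For the barrier, the calculation finds that from the 4-methylphenyl member to the 2-pyridyl member the barrier in electronic energy above the minimum at the reactant end of the path at ωB97M-V/def2-TZVP//B3LYP-D3(BJ)/def2-SVP in the gas phase goes down by 3.3 kcal/mol, from 47.5 kcal/mol to 44.2 kcal/mol.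

Now to the transition states. Charges are IAO charges and bond orders are Wiberg bond orders in the IAO basis, at B3LYP-D3(BJ)/def2-SVP. C3 bears the changed group, and Si5-C3 is the bond that forms there, so this bond comes up for inspection at once, with Si5-C1 as the bond to set beside it. How do these two stand against each other in each member? At the transition state of the 2-pyridyl member, Si5-C1 is further along than Si5-C3. Turning to the 4-methylphenyl member, Si5-C1 is further along than Si5-C3 at the transition state of the 4-methylphenyl member.

Where on the path do these saddle points stand? The transition state is central in both members. What of the progress of each bond and the charges on the three atoms Si5, C1 and C3, member against member? The two members are about the same in the share of its change in bond order that Si5-C3 has made, the share of its change in bond order that Si5-C1 has made, the charge on Si5, the charge on C1 and the charge on C3, all at the transition state.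

The end of the step remains, with the silicon on C3 and the new double bond between C1 and C8. The reaction energy in electronic energy between the minima at the two ends of the path at ωB97M-V/def2-TZVP//B3LYP-D3(BJ)/def2-SVP in the gas phase for the 2-pyridyl member, 3.9 kcal/mol, is lower than that for the 4-methylphenyl member, 5.3 kcal/mol.

The barriers can also be read from the method behind the geometries. There the 2-pyridyl member has a barrier of 43.7 kcal/mol in electronic energy above the minimum at the reactant end of the path at B3LYP-D3(BJ)/def2-SVP in the gas phase for the 2-pyridyl member. The 4-methylphenyl member comes to a barrier of 47.2 kcal/mol in electronic energy above the minimum at the reactant end of the path at B3LYP-D3(BJ)/def2-SVP in the gas phase for the 4-methylphenyl member.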